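When this ring closes, which of its two new bonds has come further at the transition state? Let us put the reaction on the board: `C1CC[CH:3]=[N+:6]([O-:9])C1.C[N:8]=[CH2:2]>>C[N:8]1[O:9][N:6]2CCCC[C@@H:3]2[CH2:2]1`. As drawn, from left to right, this step is a 1,3-dipolar cycloaddition of a nitrone to an imine. This way round is computed here as a rival to the other one; whether partners of these two kinds take it in an experiment is not said here. We name the molecules now: partner A is `[O-:9][N+:6]1=[CH:3]CCCC1`, which bears C3, N6 and O9, and partner B is `[CH2:2]=[N:8]C`, which bears C2 and N8.

Let us read the drawing. Partner A is a six-membered ring with one nitrogen, N6, which carries the formal positive charge and holds O9, the formally negative oxygen. C3 is double-bonded to N6. Partner B has a methylene end, C2, double-bonded to N8, and a methyl group sits on N8. Two bonds have to form: C3-C2 and O9-N8. C3-N6 drops to a single bond, and C2-N8 drops to a single bond. The drawn product, `CN1C[C@H]2CCCCN2O1`, carries a new five-membered ring fused to the six-membered ring.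

What do we ask of the saddle point? How long are the new bonds there, which partner gives electrons, and what does it cost to bend each partner into shape?

We begin with the geometry. The optimised structure has 1.91 Å for C3-C2 and 2.17 Å for O9-N8 at the transition state. For comparison we write down C3-C2 at 1.56 Å at the product end of the path and O9-N8 at 1.52 Å.

Next we read the bonds themselves, and by bond order is meant the Wiberg bond order in the IAO basis, by charge the IAO charge, at B3LYP-D3(BJ)/def2-SVP. The two new bonds show a C3-C2 bond order of 0.54 at the transition state and an O9-N8 bond order of 0.33. The two drawn double bonds show a C3-N6 bond order of 1.23 and a C2-N8 bond order of 1.46. C3-C2 has made 57% of its change in bond order, and O9-N8 has made 38% of its change in bond order. C3-C2 is further along than O9-N8 at the transition state. On average the two forming bonds stand at 47% of their change in bond order at the transition state, and the transition state is central. Along the path the bonds change in one stage.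

Which partner gives electrons? Partner A has given up 0.10 e of charge at the transition state, and partner B has taken up 0.10 e of charge at the transition state. On O9 we set a charge of -0.54 e on O9 at the reactant end of the path beside a charge of -0.39 e on O9 at the transition state.

Now we fix one convention: unless something else is named, an energy here is a free energy (low modes after Grimme, 1 atm) at ωB97M-V/def2-TZVP on geometries from B3LYP-D3(BJ)/def2-SVP in the gas phase, and a barrier is counted from the separated molecules. What does the bending cost? The electronic distortion energy of partner B at B3LYP-D3(BJ)/def2-SVP in the gas phase, 12.8 kcal/mol, is smaller than that of partner A, 18.7 kcal/mol. Against that stands an electronic interaction energy of -19.7 kcal/mol between the two distorted partners at the transition state at B3LYP-D3(BJ)/def2-SVP in the gas phase.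

How high is the climb? The calculation finds a 32.7 kcal/mol barrier in free energy (low modes after Grimme, 1 atm) above the separated molecules at ωB97M-V/def2-TZVP//B3LYP-D3(BJ)/def2-SVP in the gas phase.

And where does the path finish? The step ends with a 14.4 kcal/mol reaction energy in free energy (low modes after Grimme, 1 atm) between the separate, relaxed molecules of the two sides at ωB97M-V/def2-TZVP//B3LYP-D3(BJ)/def2-SVP in the gas phase.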